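Bonds to be made and broken, named by their atom labels, can be read from the reaction as drawn: `Fc1c(F)c(F)c([C:1]([CH:2]=[C:5]=[O:6])=[O:4])c(F)c1F.C1C[C:8](=[O:10])C1>>Fc1c(F)c(F)c([C:1]2=[CH:2][C:5](=[O:6])[O:10][C:8]3(CCC3)[O:4]2)c(F)c1F`. The step drawn here, read from left to right, is a [4+2] cycloaddition of an alpha-oxoketene with a carbonyl compound to a 1,3-dioxin-4-one. Two bonds have to be made, O4-C8 and C5-O10, and no pair of bonded atoms comes apart entirely. What the step takes from the reactants is the second link of three double bonds, and one new double bond stands in their place. One reactant, `[O:6]=[C:5]=[CH:2][C:1](=[O:4])c1c(F)c(F)c(F)c(F)c1F`, is a ketene with an acyl group on C2, and its reacting atoms run in a chain from O4 through C1 and C2 to the ketene carbon C5. The other reactant, `[O:10]=[C:8]1CCC1`, is cyclobutanone, a four-membered carbon ring whose carbonyl group is C8 and O10. The acyl oxygen O4 bonds to the carbonyl carbon C8 as the new bond O4-C8, and the carbonyl oxygen O10 bonds to the ketene carbon C5 as the new bond C5-O10. C1-C2 rises to a double bond. O4-C1 drops to a single bond, C2-C5 drops to a single bond, and C8-O10 drops to a single bond. The product, `[O:6]=[C:5]1[CH:2]=[C:1](c2c(F)c(F)c(F)c(F)c2F)[O:4][C:8]2(CCC2)[O:10]1`, is one molecule that holds every atom of both reactants, and its new ring has six members, four carbons and two oxygens. C8 is a spiro centre, shared by that new ring and the four-membered ring, and carries both O4 and O10. At the reacting atoms, C1 bears the pentafluorophenyl ring, C2 one hydrogen, and C8 the two methylene ends of the four-membered ring. A single level serves throughout, B3LYP-D3(BJ)/def2-SVP in the gas phase, for geometries and harmonic frequencies too; the class is one in which two molecules become one; both reaction energies are differences between the separate, relaxed molecules of the two sides, product side less reactant side. For this step the calculation gives a reaction energy of -31.1 kcal/mol in electronic energy and of -26.0 kcal/mol with zero-point energy: its correction is +5.1 kcal/mol. The correction is a change in zero-point energy, the energy that every vibration keeps even at absolute zero: where two molecules join, part of their translation and rotation turns into new vibrations, which add to the product side's zero-point energy. Over all 22,029 computed steps in which two molecules become one, whatever their class, none larger than 28 non-hydrogen atoms, the median of the corrections is +4.5 kcal/mol and four in five fall between +3.4 kcal/mol and +5.6 kcal/mol; without a class to go by, the estimate is the electronic reaction energy plus 4.5 kcal/mol, give or take 1.1 kcal/mol. That count is mostly of cycloadditions, though, and a whole class of any kind can lie outside its margin. For the 473 steps counted in this class alone the correction has a median of +5.1 kcal/mol and spans +4.4 kcal/mol to +6.4 kcal/mol in four cases of five; this step lies inside that range. The reaction energy with zero-point energy of a further step of this class is estimated by its electronic reaction energy plus 5.1 kcal/mol, the margin being 1.3 kcal/mol (how far that range reaches from its median); neither margin says how accurate a reaction energy is at this level: each measures the spread of the correction. Worked on this step, the rule by the count of molecules gives -26.6 kcal/mol; computed: -26.0 kcal/mol; 0.6 kcal/mol apart, inside the count's margin of 1.1 kcal/mol. The class's rule on this step: -31.1 kcal/mol plus 5.1 kcal/mol gives -26.0 kcal/mol, which is the computed value to the tenth; of the two the class's rule lands nearer.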